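Four bonds change in `N[CH:9]([NH:2]O)[CH2:7][OH:1]>>N[CH:9]([OH:1])[CH2:7][NH:2]O`: C7-N2 forms, C9-O1 forms, C7-O1 breaks and C9-N2 breaks. As drawn, the chain has two carbons, one a methine carrying an amino group and a hydroxyamino group, the other a methylene carrying a hydroxyl group. In the product the hydroxyl and hydroxyamino groups have exchanged their carbons, and the reacting atoms form a ring of four atoms at the transition state.

Reactant end of the path, transition state, product end: in that order, the labelled atoms' IAO charges, at B3LYP-D3(BJ)/def2-SVP, in e: C7 -0.04, -0.09, -0.15; O1 -0.54, -0.71, -0.54; C9 0.09, 0.18, 0.19; N2 -0.26, -0.44, -0.24. N2 is the nitrogen of the hydroxyamino group, bonded to an oxygen and a hydrogen, and O1 is the oxygen of the hydroxyl group; in the calculation, of the three places it is at the transition state that N2 is most negative: by 0.18 e against the reactant end of the path, by 0.20 e against the product end; of the three places it is at the transition state that O1 is most negative: by 0.17 e against the reactant end of the path, by 0.17 e against the product end. Both of these atoms travel between the neighbouring carbons C7 and C9, and among the labelled atoms N2 and O1 have become more negative on the way to the transition state, by 0.18 e and 0.17 e, more than any other. Taken together, the labelled atoms bear more charge, whatever its sign, at the transition state than at either end of the path.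

Bond by bond, the Wiberg order (IAO basis, at B3LYP-D3(BJ)/def2-SVP) at the reactant end of the path, the transition state, the product end: C7-N2 0.03, 0.41, 1.02; C9-O1 0.03, 0.23, 0.95; C7-O1 1.00, 0.41, 0.03; C9-N2 0.97, 0.17, 0.01. The bond C9-N2 ties the hydroxyamino nitrogen to the methine carbon that also bears the amino group, and C9-O1 joins the hydroxyl oxygen to that same carbon; by the computed orders, of the bonds that form or break, C9-N2, which breaks, has come furthest at the transition state, 83% of its change in bond order, and C9-O1, which forms, least, 21%. Reactant end of the path, transition state, product end: in that order, the sum of the Wiberg orders of the changing bonds that end at one atom: N2 (C7-N2 and C9-N2): 1.00, 0.58, 1.03, the transition state's the lowest of the three; O1 (C9-O1 and C7-O1): 1.03, 0.64, 0.98, the transition state's the lowest of the three. Where a labelled atom with two or more changing bonds is more negative at the transition state than at either end of the path, the sum of these bonds' orders is lowest at the transition state, by 0.10 or more against both ends, in 95 of every 100 such atoms in the steps computed for this set as this one was, neither lowest nor highest by that much in 5, and highest in 0; N2 belongs to the 95 with the lowest sum at the transition state; O1 belongs to the 95 with the lowest sum at the transition state. For this exchange of the hydroxyl and hydroxyamino groups across the carbon-carbon bond of the chain, the optimised path has a barrier in electronic energy above the minimum at the reactant end of the path at ωB97M-V/def2-TZVP//B3LYP-D3(BJ)/def2-SVP in the gas phase that comes to 93.6 kcal/mol.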